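The forecaster saw the structures, the list of bonds that change, the level and the medium, and it saw no number from the calculation: no energy, no distance, no bond order. That is what any synthetic chemist has in front of them with a scheme on the board.

The scheme is `C=[CH:3][C@@H:7](O)[N:2](C)[NH:5]N>>C/[N:2]=[CH:7]\O.C=[CH:3][NH:5]N`.

Read the left side atom by atom. C7 carries a hydroxyl group, a hydrogen, the vinyl group through C3, and N2. N2 carries a methyl group and N5, and N5 carries a hydrogen and a terminal amino group. The right side is two molecules. `C/[N:2]=[CH:7]\O` keeps C7 and N2, with the hydroxyl group on C7 and the methyl group on N2. `C=[CH:3][NH:5]N` keeps C3 and N5, with the vinyl group now sitting on N5 and the terminal amino group still in place. So the bond list runs: N5-C3 forms, C7-C3 breaks, N2-N5 breaks, and C7-N2 rises to a double bond. The methyl and hydroxyl groups have no bond on that list.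

The forecaster pictured a four-membered cyclic transition state made of C3, C7, N2 and N5. The forecaster reasoned that two single bonds swapping partners through such a ring would be a thermally disfavoured route. It thought the hydroxyl group on C7 should help somewhat with the developing double bond to N2. It reasoned that the methyl group on N2 and the amino group on N5 should make the leaving nitrogen a fairly good migrating group. The forecaster concluded that these two helps would keep the barrier off the very top of the range.

For the geometry the forecaster expected intermediate values, as in a synchronous exchange. N2-N5 should be clearly stretched beyond a single bond and should still be short of separation. N5-C3 should be partly formed at that same point. The forecaster reasoned that C7-C3 should be largely broken at that moment too, so the transition state should sit midway along the path and count as central.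

Now the calculation, starting with the height of the climb. What follows is electronic energy at B3LYP-D3(BJ)/def2-SVP in the gas phase wherever nothing else is named, with each barrier counted from the minimum at the reactant end of the path. One energy on the optimised structures is a 73.5 kcal/mol barrier in electronic energy above the minimum at the reactant end of the path at M06-2X/def2-TZVP//B3LYP-D3(BJ)/def2-SVP in the gas phase. Beside it stands a 72.5 kcal/mol barrier in electronic energy above the minimum at the reactant end of the path at ωB97M-V/def2-TZVP//B3LYP-D3(BJ)/def2-SVP in the gas phase. The figure to carry forward is a 65.1 kcal/mol barrier in electronic energy above the minimum at the reactant end of the path at B3LYP-D3(BJ)/def2-SVP in the gas phase. The blind forecast of 47.0 kcal/mol for the barrier in electronic energy above the minimum at the reactant end of the path at B3LYP-D3(BJ)/def2-SVP in the gas phase came out 18.1 kcal/mol too low. The step as a whole comes to a -18.1 kcal/mol reaction energy in electronic energy between the minima at the two ends of the path at B3LYP-D3(BJ)/def2-SVP in the gas phase.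

Next come the distances, beginning with the new bond. The path ends with N5-C3 at 1.37 Å at the product end of the path. The optimised structure has N5-C3 at 1.51 Å at the transition state. The forecast of 2.05 Å for N5-C3 came out 0.54 Å too long.

The nitrogen-nitrogen bond is the next one to look at. The path begins with N2-N5 at 1.41 Å at the reactant end of the path. The computed geometry has N2-N5 at 1.85 Å at the transition state. The forecast of 1.95 Å for N2-N5 came out 0.10 Å too long, which counts as a hit.

The remaining bond on the list of breaks shows C7-C3 at 1.51 Å at the reactant end of the path and C7-C3 at 1.67 Å at the transition state.

For the look of the transition state, bond orders are Wiberg bond orders in the IAO basis and charges are IAO charges. The new bond and the emerging double bond show N5-C3 with a bond order of 0.87 at the transition state and C7-N2 with a bond order of 1.07. The bond order of N2-N5 at the transition state, 0.54, is smaller than that of C7-C3, 0.76. The atoms of the new bond start with -0.22 e on N5 at the reactant end of the path and -0.13 e on C3. The same two atoms then carry -0.06 e on N5 at the transition state and -0.03 e on C3.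

Counted between the two ends of the path, N5-C3 has covered 72% of the way to its product bond order, and N2-N5 has covered 46% of the way to its product bond order. For the third bond, C7-C3 has covered 23% of the way to its product bond order. So C7-C3 is less broken at the transition state than the forecaster expected. Along the path N2-N5 lags behind N5-C3, and along the path C7-C3 lags behind N2-N5. The exchange is less synchronous than the forecaster expected. Along the path the bonds change in one stage. On average the three forming and breaking bonds stand at 47% of their change in bond order at the transition state. The blind forecast that the transition state would be central holds: the saddle point is central.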